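Which bonds change in this step, between which labelled atoms, and what is its barrier? In the reactant `c1ccc(/[CH:9]=[CH:5]/[CH2:6][N:2]=[N+:7]=[N-:8])cc1`, C9 carries a phenyl ring and one hydrogen, C5 carries one hydrogen, and C6 is a methylene group bonded to N2 of the azide chain; the product is `c1ccc([C@H:9]([N:8]=[N+:7]=[N-:2])[CH:5]=[CH2:6])cc1`. The step drawn here, read from left to right, is a [3,3]-sigmatropic shift of an allylic azide (Winstein rearrangement). The reactant has a double bond between C9 and C5, drawn trans, with the phenyl ring on C9 facing C6 on C5 across it. The azide chain joins N2 to N7 and N7 to N8, with a formal positive charge on N7 and a formal negative charge on the terminal N8. N8-C9 forms and N2-C6 breaks. C5-C9 drops to a single bond and C6-C5 rises to a double bond. In the product, N2 is the terminal nitrogen and bears the formal negative charge. C9 bears four different groups, namely the phenyl ring, a hydrogen, N8 and C5, and is drawn with a defined configuration. C6 is the methylene end of a vinyl group on C9. The zero of every barrier is the reactant at its lowest located minimum; a solvent model enters by single points alone, on the geometries optimised in the gas phase; the barriers told here are electronic energies, all at B3LYP-D3(BJ)/def2-SVP. This step has a barrier of 25.2 kcal/mol in the gas phase and one of 24.0 kcal/mol in a conductor-like polarizable continuum model of toluene, a shift of -1.2 kcal/mol with the change of medium. In the class as counted, 140 steps, the median shift of the barrier is -0.9 kcal/mol; eight of ten lie between -1.4 kcal/mol and -0.4 kcal/mol; this step, itself counted, lies within that span. If a further step of this class is in question, take 0.9 kcal/mol off its barrier in the gas phase to estimate the one in the conductor-like model of toluene; the margin that goes with the estimate is 0.5 kcal/mol, the farthest that the span runs from its median; such a margin leaves the continuum model's own error aside; the margin of this class is larger than half of its median shift (0.5 kcal/mol against 0.9 kcal/mol): in eight of ten counted steps the barrier shifts the same way, by -1.4 kcal/mol at one end and -0.4 kcal/mol at the other. Carried out on this step, the rule gives 25.2 kcal/mol less 0.9 kcal/mol, that is 24.3 kcal/mol; computed in the conductor-like model of toluene, the barrier is 24.0 kcal/mol, and that leaves 0.3 kcal/mol, inside the margin; without the 0.9 kcal/mol of the rule the gap is 1.2 kcal/mol.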